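`COC(=O)C[N+:2](=[CH2:9])[O-:5].CO/[CH:6]=[CH:1]/C`

Good morning, everyone. Start with the ring of five reacting atoms, the place where the bonds change: C9, N2, O5, C1 and C6. You have the whole step in front of you as `COC(=O)C[N+:2](=[CH2:9])[O-:5].CO/[CH:6]=[CH:1]/C>>COC(=O)C[N:2]1[CH2:9][C@@H:6](OC)[C@H:1](C)[O:5]1`. The step drawn here, read from left to right, is a 1,3-dipolar cycloaddition of a nitrone to an alkene.

Take the two molecules one at a time. The nitrone is `COC(=O)C[N+:2](=[CH2:9])[O-:5]`. N2 carries the positive charge and O5 the negative one. N2 is double-bonded to the methylene carbon C9, and it also bears a side chain, a methylene group carrying the ester group. The alkene is `CO/[CH:6]=[CH:1]/C`. Its double bond joins C6 and C1, with the methoxy group on C6 and the methyl group on C1, and these two groups stand trans across the double bond as drawn.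

Now read off what the drawing demands of you. Two bonds form: C9-C6 is one new bond and O5-C1 is the other. Notice the pairing: C9 goes to C6, the carbon with the methoxy group, and O5 goes to C1, the carbon with the methyl group. C9-N2 drops to a single bond, and C6-C1 drops to a single bond. The drawn product is `COC(=O)C[N:2]1[CH2:9][C@@H:6](OC)[C@H:1](C)[O:5]1`, where N2, C9, C6, C1 and O5 make up one ring, with the ester side chain still on N2 and the formal charges gone. The calculation follows the endo path, with methyl as the reference group.

Two conventions come next, and then you can walk the path. Energies are given in electronic energy at B3LYP-D3(BJ)/def2-SVP in the gas phase and a barrier is counted from the complex of the two partners, unless something else is named. By bond order is meant the Wiberg bond order in the IAO basis, by charge the IAO charge.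

Fix your eye on the pairs C9, C6 and O5, C1: the point at 24% of the stretch of the path in which the bonds change has an electronic energy at B3LYP-D3(BJ)/def2-SVP in the gas phase of 15.4 kcal/mol above the complex of the two partners, with 2.36 Å for C9-C6 (bond order 0.17), 2.29 Å for O5-C1 (0.15).

Where does the transition state lie? The transition state is reached at 46% of the stretch of the path in which the bonds change.

How would you class that place on the way? Early or late is judged here by the bond orders: on average the two forming bonds have come 42% of their way at the transition state (early under 40%, late over 60%), which makes it central; the place on the way, in per cent of the stretch, is a second measure.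

And how high does it stand? The calculation finds a barrier of 20.8 kcal/mol above the complex of the two partners, in electronic energy at B3LYP-D3(BJ)/def2-SVP in the gas phase. Right beside it stands a barrier of 23.7 kcal/mol above the complex of the two partners, in electronic energy at ωB97M-V/def2-TZVP//B3LYP-D3(BJ)/def2-SVP in the gas phase. The path runs in one stage.

Return now to C9 with C6, and to O5 with C1: the point at 50% of the stretch of the path in which the bonds change has an electronic energy at B3LYP-D3(BJ)/def2-SVP in the gas phase of 20.6 kcal/mol above the complex of the two partners, with 2.06 Å for C9-C6 (bond order 0.51), 2.06 Å for O5-C1 (0.42). The path goes on beyond the point at 50% of that stretch: the energy there is still 41.3 kcal/mol above the minimum at the product end of the path. The step has a -20.7 kcal/mol reaction energy between the minima at the two ends of the path, in electronic energy at B3LYP-D3(BJ)/def2-SVP in the gas phase.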